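Let us put both rings on the board, `O=[C:4]1[CH:1]=[C:8](c2ccccc2)[C@H:2]1C(F)(F)F` and `O=[C:4]1[CH:1]=[C:8](c2ccccc2)[C@H:2]1C1OCCO1`. Each is a four-membered ring with a carbonyl carbon C4, a ring carbon C1 bearing one hydrogen, a phenyl group on C8, and a saturated carbon C2. We can write the whole step with its labels for the first of them: `O=[C:4]1[CH:1]=[C:8](c2ccccc2)[C@H:2]1C(F)(F)F>>O=[C:4]=[CH:1]/[C:8](c1ccccc1)=[CH:2]/C(F)(F)F`. C4-C2 breaks. C4-C1 rises to a double bond, C8-C2 rises to a double bond, and C1-C8 drops to a single bond. The two members differ only on C2, an atom that loses a bond in this step. One carries a trifluoromethyl group there and the other a 1,3-dioxolan-2-yl group. The phenyl group on C8 and the rest of the core are the same in both.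

Now we take the forecast made from these drawings alone. The forecaster reasoned that the electron pair of the breaking bond would push toward the carbonyl. It expected C2 to be left with partial positive character at the transition state. The forecaster argued, mistakenly, that the two oxygen atoms of the 1,3-dioxolan-2-yl group should ease that deficiency by mild donation, when in fact they are separated from C2 by a saturated carbon and withdraw inductively. It expected the trifluoromethyl group to act as a strong inductive acceptor and to destabilise that positive character. The forecaster concluded that the 1,3-dioxolan-2-yl member would have the lower barrier, and it guessed a figure for the gap. Energies are given in electronic energy at ωB97M-V/def2-TZVP//B3LYP-D3(BJ)/def2-SVP in the gas phase, unless something else is named, and a barrier is counted from the reactant at its lowest located minimum. On the ordering of the two members, the blind forecast that the 1,3-dioxolan-2-yl member would have the lower barrier does not hold: the barrier in electronic energy above the reactant at its lowest located minimum at ωB97M-V/def2-TZVP//B3LYP-D3(BJ)/def2-SVP in the gas phase for the 1,3-dioxolan-2-yl member, 28.6 kcal/mol, is higher than that for the trifluoromethyl member, 26.1 kcal/mol. The blind forecast of 3.0 kcal/mol for the gap by which the 1,3-dioxolan-2-yl member would lie below the other, both barriers taken in electronic energy above the reactant at its lowest located minimum at ωB97M-V/def2-TZVP//B3LYP-D3(BJ)/def2-SVP in the gas phase, came out 5.5 kcal/mol too large. Setting the two members side by side, the barrier in electronic energy above the reactant at its lowest located minimum at ωB97M-V/def2-TZVP//B3LYP-D3(BJ)/def2-SVP in the gas phase of the trifluoromethyl member lies 2.5 kcal/mol below that of the 1,3-dioxolan-2-yl member.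

Let us look at each transition state in turn. The charges are IAO charges and the bond orders are of Wiberg's kind, in the IAO basis, at B3LYP-D3(BJ)/def2-SVP. The varied group stands on C2. The next bond to ask about is C4-C2, the bond that breaks. In the optimised structures, C4-C2 at the transition state of the 1,3-dioxolan-2-yl member, 2.13 Å, and that bond at the transition state of the trifluoromethyl member, 2.14 Å, are about the same. What sits on the two ends of that bond? At the carbonyl end, the charge on C4 at the transition state of the 1,3-dioxolan-2-yl member, 0.39 e, is more negative than that at the transition state of the trifluoromethyl member, 0.42 e. At the end that carries the varied group, the charge on C2 at the transition state of the 1,3-dioxolan-2-yl member, -0.27 e, is more positive than that at the transition state of the trifluoromethyl member, -0.32 e. On these charges, the guess that C2 would be left with partial positive character does not hold for either member. Where does each saddle point stand along the path? The calculation places them one at a time: the transition state of the trifluoromethyl member is late. For the other member, the transition state of the 1,3-dioxolan-2-yl member is central.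

The step ends in the ring-opened products, `O=C=C/C(=C/C(F)(F)F)c1ccccc1` and `O=C=C/C(=C/C1OCCO1)c1ccccc1`. Between the two sides of the step, the reaction energy in electronic energy between the separate, relaxed molecules of the two sides at ωB97M-V/def2-TZVP//B3LYP-D3(BJ)/def2-SVP in the gas phase for the trifluoromethyl member, 4.4 kcal/mol, is higher than that for the 1,3-dioxolan-2-yl member, 2.4 kcal/mol. To close, we set the two barriers beside each other once more, as computed: the barrier in electronic energy above the reactant at its lowest located minimum at B3LYP-D3(BJ)/def2-SVP in the gas phase for the 1,3-dioxolan-2-yl member, 26.6 kcal/mol, is higher than that for the trifluoromethyl member, 23.8 kcal/mol.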